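Question: for the cycloaddition `N#C[C:3]#[N+:4][O-:1].O=C/[CH:2]=[CH:5]/C(F)(F)F>>N#C[C:3]1=[N:4][O:1][C@H:2](C=O)[C@H:5]1C(F)(F)F`, follow the bond changes along the computed path and say where the transition state lies and how high it is.

Answer. Start from the drawn structures. In `N#C[C:3]#[N+:4][O-:1]` the three reacting atoms stand in a row: C3 is triply bonded to N4, which carries the formal positive charge, and N4 is bonded to O1, which carries the formal negative charge. The other neighbour of C3 is a cyano group. In `O=C/[CH:2]=[CH:5]/C(F)(F)F` the reacting atoms are the two carbons of the double bond. C2 bears the aldehyde group, C5 bears the trifluoromethyl group, and the two groups are drawn trans across the double bond.

The product `N#C[C:3]1=[N:4][O:1][C@H:2](C=O)[C@H:5]1C(F)(F)F` contains a ring made of O1, C2, C5, C3 and N4. Reading it against the reactants gives the list of changes. C3-C5 forms and O1-C2 forms. C3-N4, drawn triple in the reactant, is a double bond in the product. C5-C2 drops to a single bond. The aldehyde group ends up on the carbon next to the ring oxygen, and the trifluoromethyl group on the carbon next to C3, which keeps its cyano group. The reacting atoms form a ring of five atoms at the transition state, and there the aldehyde's carbonyl group is s-cis to the reacting C5-C2 double bond.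

Three things are open. How long are the two new bonds at the two ends of the stretch in which the bonds change? Where in that stretch does the transition state lie? How high is the barrier?

Two conventions come in ahead of any number. For the bonds, by bond order is meant the Wiberg bond order in the IAO basis. For the energies, unless something else is named, an energy here is an electronic energy at B3LYP-D3(BJ)/def2-SVP in the gas phase, and a barrier is counted from the complex of the two partners.

Look at the reactant end of the stretch, at the two contacts between the partners and at the energy there. In the calculation, 4% into the stretch of the path in which the bonds change, the electronic energy at B3LYP-D3(BJ)/def2-SVP in the gas phase stands at 8.5 kcal/mol above the complex of the two partners; C3-C5 is 2.53 Å long (bond order 0.07), O1-C2 is 2.56 Å long (0.05).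

The next thing to look for is the top of the profile. On the shape of the profile, the path runs in one stage. As for the position of the top, the transition state lies at 31% of the stretch of the path in which the bonds change. With the bond changes as the yardstick, judged by how far the bond changes have come, the transition state is early.

How far along does each new bond reach the midpoint of its own change? For the carbon-carbon contact, C3-C5 reaches half of its change at 43% of the stretch of the path in which the bonds change. For the oxygen-carbon contact, O1-C2 reaches half of its change at 57% of that stretch.

Now the height. The path's own top corresponds to a barrier of 13.2 kcal/mol in electronic energy above the complex of the two partners at B3LYP-D3(BJ)/def2-SVP in the gas phase. A single-point energy on the same geometries yields a barrier of 15.3 kcal/mol in electronic energy above the complex of the two partners at ωB97M-V/def2-TZVP//B3LYP-D3(BJ)/def2-SVP in the gas phase.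

What remains is the product end, where the ring is to be inspected through the same two bonds and the energy. Computed there, 97% into the stretch of the path in which the bonds change, the electronic energy at B3LYP-D3(BJ)/def2-SVP in the gas phase stands at 25.2 kcal/mol below the complex of the two partners; C3-C5 is 1.55 Å long (bond order 0.94), O1-C2 is 1.62 Å long (0.82).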